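Look at the step as drawn: `c1nncn1/N=C/c1cc([c:7]c([N+]([O-])=O)c1)OC[CH:9]=[CH2:5]>>c1nncn1/N=C/c1cc2OC[CH:9][CH2:5][c:7]2c(c1)[N+](=O)[O-]`. Take the left side. C7 is the ring carbon with the unpaired electron, and it carries no hydrogen. On one side of it stands the carbon bearing the nitro group, and on the other the carbon bearing the allyl ether oxygen. Directly across the ring from C7 sits the imine side chain with its triazole ring. The allyl group runs from that oxygen through a methylene to C9, which carries one hydrogen, and on to the terminal methylene C5, with a double bond between C9 and C5.

What has to change? On the right C5 is bonded to C7, so the new bond C5-C7 forms. No bond breaks as drawn, and C5-C9 turns into a single bond. Count the new ring on the right: six atoms, one of them oxygen. The unpaired electron on the right stands on C9. Read left to right, the step is a six-membered ring closure by an aryl radical on an allyl group.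

Now you can ask two things. How close is C5 to C7 in the transition structure? And how long is C5-C9 there? The saddle point has C5-C7 at 2.32 Å in the transition structure and C5-C9 at 1.35 Å in the transition state. Set that beside the reactant, which has C5-C9 at 1.33 Å at the reactant end. The product has C5-C7 measuring 1.51 Å at the product end and C5-C9 at 1.48 Å in the path's last minimum.

How high is the climb, and where does the step finish? For the energies, the scale is gas-phase electronic energy, from the reactant-side minimum. Both geometries and energies are those of a neural network potential named OrbMol v2. The calculation finds a barrier that comes to 3.4 kcal/mol. For the step as a whole you have a reaction energy that comes to -38.3 kcal/mol between the path's two minima. The path started from one starting conformer. The potential was trained to match ωB97M-V/def2-TZVPD.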